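The dipole `[CH2:7]=[N+:9](C)[N-:2]C(C)=O` carries an acetyl group on N2, which bears the formal negative charge, and a methyl group on N9, which bears the formal positive charge and is doubly bonded to the methylene end C7. The alkene `[CH2:3]=[C:6](C)C=O` carries a methyl group and a formyl group on C6, and C3 is a bare methylene end. The two react as drawn: `CC(=O)[N-:2][N+:9](C)=[CH2:7].C[C:6](C=O)=[CH2:3]>>CC(=O)[N:2]1[N:9](C)[CH2:7][CH2:3][C@@:6]1(C)C=O`. The step drawn here, read from left to right, is a 1,3-dipolar cycloaddition of an azomethine imine to an alkene. As drawn, two bonds form, C7-C3 and N2-C6, and C7-N9 and C3-C6 each drop to a single bond. The product `CC(=O)[N:2]1[N:9](C)[CH2:7][CH2:3][C@@:6]1(C)C=O` contains a five-membered ring with two neighbouring nitrogen atoms. The saddle point treated here has the exo shape, with formyl as the reference group, and the carbonyl group on C6 is s-trans.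

How high is the barrier of this step? From which starting point is it counted, and what becomes of the number when the same geometries go to another level of theory? Unless something else is named, barriers are counted from the separated molecules and given in electronic energy, in the gas phase, at ωB97M-V/def2-TZVP//B3LYP-D3(BJ)/def2-SVP. Counted in this way, the computed step has a 10.9 kcal/mol barrier above the separated molecules, in electronic energy at ωB97M-V/def2-TZVP//B3LYP-D3(BJ)/def2-SVP in the gas phase. The two reactants also form a complex at the reactant end of the path, and this minimum is a starting point of its own. The calculation gives a 12.3 kcal/mol barrier above the complex of the two partners, in electronic energy at ωB97M-V/def2-TZVP//B3LYP-D3(BJ)/def2-SVP in the gas phase. How far apart do the two zeros lie on the optimised geometries? Counted from the complex of the two partners the barrier in electronic energy at B3LYP-D3(BJ)/def2-SVP in the gas phase is 5.1 kcal/mol higher than counted from the separated molecules. The depth of the complex is no sharp number here: in a double-zeta basis close partners borrow each other's basis functions, and that lowers both the complex and the transition state by a few kcal/mol against the separated molecules.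

The next question concerns the level of theory, with the geometries held fixed. What does each level give for one and the same saddle point? In the calculation, the barrier in electronic energy above the separated molecules in the gas phase, always with the saddle point and the minima on both sides as optimised at B3LYP-D3(BJ)/def2-SVP, comes to 3.0 kcal/mol at B3LYP-D3(BJ)/def2-SVP, 2.0 kcal/mol at PBE0-D3(BJ)/def2-SVP, 10.7 kcal/mol at ωB97X-D/def2-TZVP and 10.9 kcal/mol at ωB97M-V/def2-TZVP. How does each value stand against the value at the level of the geometry? Taken one at a time, going from B3LYP-D3(BJ)/def2-SVP to PBE0-D3(BJ)/def2-SVP//B3LYP-D3(BJ)/def2-SVP, in electronic energy in the gas phase, moves the barrier, counted from the separated molecules, by 1.0 kcal/mol: the two values count as about the same. Along the second route, going from B3LYP-D3(BJ)/def2-SVP to ωB97X-D/def2-TZVP//B3LYP-D3(BJ)/def2-SVP, in electronic energy in the gas phase, raises the barrier, counted from the separated molecules, by 7.7 kcal/mol.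

Where does the step lead? The path ends in the ring of the product. The calculation finds a reaction energy of -31.4 kcal/mol between the minima at the two ends of the path, in electronic energy at B3LYP-D3(BJ)/def2-SVP in the gas phase. The computed path also has a reaction energy of -37.9 kcal/mol between the minima at the two ends of the path, in electronic energy at ωB97M-V/def2-TZVP//B3LYP-D3(BJ)/def2-SVP in the gas phase.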